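`CC(=O)[C:5](C)(C)[C:8](=[O:7])[N-:9][Br:1]`

Notes to self on what "the barrier" of one saddle point means. N9 carries the formal negative charge and the bromine Br1, and it is bonded to the carbonyl carbon C8. C8 in turn is bonded to C5, a carbon that bears two methyl groups and an acetyl group. The step as drawn: `CC(=O)[C:5](C)(C)[C:8](=[O:7])[N-:9][Br:1]>>CC(=O)[C:5](C)(C)[N:9]=[C:8]=[O:7].[Br-:1]`. As drawn, from left to right, this step is a Hofmann rearrangement of an N-haloamide anion to an isocyanate and a halide ion. Reading the two sides against each other: C5-N9 forms, while C5-C8 and N9-Br1 break, and C8-N9 rises to a double bond. So C5 ends up on N9, and the bromine leaves as a free bromide ion that takes the negative charge with it. The methyl groups and the acetyl group stay on C5 on both sides.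

One saddle point links these two ends, and several numbers can be quoted for its height. How high is it in bare electronic energy? Where does each further kind of energy place it? What do other levels make of the same structures? And where does the step end?

Unless something else is named, barriers are counted from the reactant at its lowest located minimum and given in electronic energy, in a conductor-like polarizable continuum model of water, at ωB97M-V/def2-TZVP//B3LYP-D3(BJ)/ma-def2-SVP (with p functions on hydrogen); the geometries were optimised in that medium too. For this saddle point the calculation gives a 23.7 kcal/mol barrier above the reactant at its lowest located minimum, in electronic energy at ωB97M-V/def2-TZVP//B3LYP-D3(BJ)/ma-def2-SVP (with p functions on hydrogen) in a conductor-like polarizable continuum model of water.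

Now the kinds of energy, one at a time. The zero-point correction brings a 22.0 kcal/mol barrier above the reactant at its lowest located minimum, in electronic energy with zero-point energy at ωB97M-V/def2-TZVP//B3LYP-D3(BJ)/ma-def2-SVP (with p functions on hydrogen) in a conductor-like polarizable continuum model of water. Enthalpy comes next, as a 22.3 kcal/mol barrier above the reactant at its lowest located minimum, in enthalpy at ωB97M-V/def2-TZVP//B3LYP-D3(BJ)/ma-def2-SVP (with p functions on hydrogen) in a conductor-like polarizable continuum model of water. Free energy enters as a 21.1 kcal/mol barrier above the reactant at its lowest located minimum, in free energy (harmonic, 1 atm) at ωB97M-V/def2-TZVP//B3LYP-D3(BJ)/ma-def2-SVP (with p functions on hydrogen) in a conductor-like polarizable continuum model of water. The other standard state gives a 21.1 kcal/mol barrier above the reactant at its lowest located minimum, in free energy (harmonic, 1 M) at ωB97M-V/def2-TZVP//B3LYP-D3(BJ)/ma-def2-SVP (with p functions on hydrogen) in a conductor-like polarizable continuum model of water.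

The treatment of low modes after Grimme gives each vibration an entropy between that of a harmonic oscillator and that of a free rotor, the softer the vibration the closer to the rotor, while zero-point energy and enthalpy stay harmonic. With that treatment the saddle point stands at a 21.5 kcal/mol barrier above the reactant at its lowest located minimum, in free energy (low modes after Grimme, 1 atm) at ωB97M-V/def2-TZVP//B3LYP-D3(BJ)/ma-def2-SVP (with p functions on hydrogen) in a conductor-like polarizable continuum model of water. The same treatment at the other standard state gives a 21.5 kcal/mol barrier above the reactant at its lowest located minimum, in free energy (low modes after Grimme, 1 M) at ωB97M-V/def2-TZVP//B3LYP-D3(BJ)/ma-def2-SVP (with p functions on hydrogen) in a conductor-like polarizable continuum model of water.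

What do other levels make of this saddle point? Keeping the structures of the saddle point and of the minima on both sides as B3LYP-D3(BJ)/ma-def2-SVP (with p functions on hydrogen) gave them, the barrier in electronic energy above the reactant at its lowest located minimum in a conductor-like polarizable continuum model of water is 18.3 kcal/mol at B3LYP-D3(BJ)/ma-def2-SVP (with p functions on hydrogen), 22.8 kcal/mol at M06-2X/def2-TZVP, 23.1 kcal/mol at ωB97X-D/def2-TZVP and 23.7 kcal/mol at ωB97M-V/def2-TZVP.

Last, the end of the path. The step has a reaction energy that comes to -45.8 kcal/mol between the minima at the two ends of the path, in electronic energy at B3LYP-D3(BJ)/ma-def2-SVP (with p functions on hydrogen) in a conductor-like polarizable continuum model of water. It also has a reaction energy that comes to -42.8 kcal/mol between the minima at the two ends of the path, in electronic energy at ωB97M-V/def2-TZVP//B3LYP-D3(BJ)/ma-def2-SVP (with p functions on hydrogen) in a conductor-like polarizable continuum model of water.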